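Student: When someone quotes "the barrier" of this cycloaddition, which number is meant?

Tutor: Start with the structures. The diene `CO[C:1]([CH:3]=[CH2:9])=[CH2:7]` carries a methoxy group on C1, an inner carbon of the four-carbon chain that runs from C7 to C9. The partner `O=C[C:8](Cl)=[CH2:6]` has a chlorine and a formyl group on C8, and C6 is a plain methylene end. C9-C6 forms and C7-C8 forms. C1-C7, C3-C9 and C6-C8 drop to single bonds, and C3-C1 rises to a double bond, which keeps the methoxy group on a double bond inside the six-membered ring of `COC1=CCC[C@@](Cl)(C=O)C1`. At the endo transition state, with the formyl group s-cis to the reacting C6-C8 double bond, the reacting atoms form a ring of six atoms.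

The forecaster reasoned that a methoxy-bearing diene and a formyl-bearing alkene have a small frontier orbital gap, so that the climb should be easier than for the unsubstituted parent pair. It thought that the quaternary centre growing at C8 would add some cost. For the reaction energy it expected a strong release from turning two pi bonds into two sigma bonds, and it reasoned that the lost conjugation of the aldehyde would take something away.

Now a convention is needed: the level is ωB97M-V/def2-TZVP//B3LYP-D3(BJ)/def2-SVP in the gas phase and the energies are given in electronic energy, unless something else is named; a barrier is counted from the separated molecules. For the saddle point the calculation finds a 16.8 kcal/mol barrier in electronic energy above the separated molecules at ωB97M-V/def2-TZVP//B3LYP-D3(BJ)/def2-SVP in the gas phase. On the height of the climb, the blind forecast of 15.0 kcal/mol for the barrier in electronic energy above the separated molecules at ωB97M-V/def2-TZVP//B3LYP-D3(BJ)/def2-SVP in the gas phase was 1.8 kcal/mol too low, which counts as a hit. The product side comes out with a -48.8 kcal/mol reaction energy in electronic energy between the separate, relaxed molecules of the two sides at ωB97M-V/def2-TZVP//B3LYP-D3(BJ)/def2-SVP in the gas phase. The blind forecast of -36.0 kcal/mol for the reaction energy in electronic energy between the separate, relaxed molecules of the two sides at ωB97M-V/def2-TZVP//B3LYP-D3(BJ)/def2-SVP in the gas phase was 12.8 kcal/mol too high.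

Next, change the kind of energy and keep the zero. With vibrations included, going from electronic energy to electronic energy with zero-point energy at B3LYP-D3(BJ)/def2-SVP in the gas phase raises the barrier, counted from the separated molecules, by 1.7 kcal/mol. The enthalpy of activation is the difference in heat content, thermal terms included, between the transition state and its starting point. The same saddle point then has a 17.8 kcal/mol barrier in enthalpy above the separated molecules at ωB97M-V/def2-TZVP//B3LYP-D3(BJ)/def2-SVP in the gas phase. One kind further stands a 31.7 kcal/mol barrier in free energy (harmonic, 1 atm) above the separated molecules at ωB97M-V/def2-TZVP//B3LYP-D3(BJ)/def2-SVP in the gas phase. A different handling of the soft vibrations leads to a 32.3 kcal/mol barrier in free energy (low modes after Grimme, 1 atm) above the separated molecules at ωB97M-V/def2-TZVP//B3LYP-D3(BJ)/def2-SVP in the gas phase, and a change of standard state to a 29.8 kcal/mol barrier in free energy (harmonic, 1 M) above the separated molecules at ωB97M-V/def2-TZVP//B3LYP-D3(BJ)/def2-SVP in the gas phase.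

Finally, move the starting point of the count. From the complex that the two molecules form, the computed value is a 20.4 kcal/mol barrier in electronic energy above the complex of the two partners at ωB97M-V/def2-TZVP//B3LYP-D3(BJ)/def2-SVP in the gas phase. At the level of the geometries, counted from the complex of the two partners the barrier in electronic energy at B3LYP-D3(BJ)/def2-SVP in the gas phase is 5.9 kcal/mol higher than counted from the separated molecules. The depth of the complex is no sharp number here: in a double-zeta basis close partners borrow each other's basis functions, and that lowers both the complex and the transition state by a few kcal/mol against the separated molecules.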